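Which bonds have to be made and broken in `C[N-:4][N+:9]#[C:2]C(F)(F)F.CCC[C:5]#[N:7]>>CCC[c:5]1[n:4](C)[n:9][c:2](C(F)(F)F)[n:7]1`, and how far is the barrier of this step corrected?

C2-N7 and N4-C5 are the two bonds to make, and the triple bonds C2-N9 and N7-C5 each end up as ring bonds.

As drawn, from left to right, this step is a 1,3-dipolar cycloaddition of a nitrile imine to a nitrile.

The nitrile imine is a chain of three atoms: C2, N9 and N4. C2 carries the trifluoromethyl group and is joined by a triple bond to N9, which has the formal positive charge. N4 carries the methyl group and the formal negative charge, and a single bond joins it to N9. In the nitrile, C5 bears a propyl chain and is joined by a triple bond to N7, the terminal atom of that molecule.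

What is new in the product is a five-membered ring of C5, N4, N9, C2 and N7, with no formal charge on any atom. N4 now holds C5 as well as its methyl group, and C2 holds N7 as well as its trifluoromethyl group.

The two barriers told here count from the separated molecules; in this class two molecules meet at the saddle point; all at B3LYP-D3(BJ)/def2-SVP in the gas phase, the geometries and harmonic frequencies too. The zero-point energy is the vibrational energy left at absolute zero; the saddle point's share less the starting point's is added to the electronic barrier. In electronic energy the barrier is 4.7 kcal/mol, with zero-point energy 5.2 kcal/mol: this step's correction comes to +0.5 kcal/mol. +0.8 kcal/mol is the median correction over 39 of the class's steps, and +0.5 kcal/mol to +1.3 kcal/mol holds four in five of them; the step told here lies at the lower end of that range. The rule to carry over: electronic barrier plus 0.8 kcal/mol gives the barrier with zero-point energy, within 0.5 kcal/mol for at least four in five counted steps. Applied here the rule yields 5.5 kcal/mol, the calculation 5.2 kcal/mol; that leaves 0.3 kcal/mol, which is inside the margin.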